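On seeing the reactant `O=[C:2]([NH2:6])[CH2:1]CO`, the forecaster thought of a fragmentation through four centres. As drawn, the step reads `O=[C:2]([NH2:6])[CH2:1]CO>>OC[CH3:1].O=[C:2]=[NH:6]`. N6 carries H6 and is bonded to C2, and C2 is bonded to the methylene carbon C1. Between reactant and products, N6-H6 breaks, C2-C1 breaks and C1-H6 forms. The atoms C1, C2, N6 and H6 make up a ring of four atoms at the transition state. The products are `CCO` and `N=C=O`.

The forecaster reasoned that so small a ring would be poorly aligned for handing a hydrogen from nitrogen to carbon, so that the barrier should be very high. It reasoned that the hydroxyl group would sit too remote from the ring to help. The forecaster argued that a plain methylene carbon would offer no stabilisation for the carbanion-like character expected on C1. The forecaster assumed that the delocalisation of the nitrogen lone pair toward the carbonyl group would be given up as the cumulene forms, and it thought that this would work against an early transition state. With no assistance in sight, the carbon-carbon bond was expected to be stretched well beyond a normal single bond at the transition state. The new bond from carbon to hydrogen was expected to be substantially formed but still long. The forecaster judged that breaking and making would stand at about the same stage, and it concluded that the transition state would be central.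

The data set of Grambow, Pattanaik and Green reports no path followed down from this saddle point; it checked that the motion of the imaginary mode fits the bonds that change. The saddle point and the energies at B97-D3/def2-mSVP are the set's: enthalpies in the gas phase, each side as the set optimised it, the molecules of a side together as one complex. Ours, at B3LYP-D3(BJ)/def2-SVP on the set's geometries, are the bond orders (Wiberg, IAO basis), the IAO charges and any energy named at that level.

For the geometry of the four-membered ring the calculation gives C1-H6 at 1.38 Å and N6-H6 at 1.33 Å and C2-C1 at 2.00 Å at the transition state. The reference values on the reactant side are C2-C1 measuring 1.54 Å in the reactant and N6-H6 measuring 1.01 Å. The product side has C1-H6 measuring 1.10 Å in the products' complex. In terms of bond order, the calculation gives a bond order of 0.35 for C1-H6 at the transition state, a bond order of 0.37 for N6-H6 and a bond order of 0.41 for C2-C1. On how far each has come: C2-C1 has made 57% of its change in bond order, and C1-H6 has made 35% of its change in bond order. On the hydrogen's old bond: N6-H6 has made 59% of its change in bond order. By this measure breaking is ahead of making, whereas the forecaster had expected them to stand at about the same stage. On all three: the three forming and breaking bonds have made 51% of their change in bond order on average. The bond that stays within the cumulene fragment shows a bond order of 1.54 for N6-C2. For the charge on the methylene carbon the calculation gives C1 with a charge of -0.30 e in the reactant and C1 with a charge of -0.46 e at the transition state. The mode that carries the hydrogen has a single imaginary frequency of 1802i cm-1.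

The energies come next. The calculation gives a barrier above the reactant that comes to 75.0 kcal/mol. For the balance of the two sides it gives a reaction energy of 1.5 kcal/mol. The back reaction has a reverse barrier of 73.5 kcal/mol above the products' complex.

On the forming bond: the blind forecast of 1.45 Å for C1-H6 at the transition state was 0.07 Å too long, which counts as a hit. On the breaking carbon-carbon bond: the forecast of 2.05 Å for C2-C1 was 0.05 Å too long, which counts as a hit. On the position of the saddle point: the blind forecast that the transition state would be central holds: the saddle point is central. On the height of the barrier: the blind forecast of 72.0 kcal/mol for the barrier was 3.0 kcal/mol too low.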